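The reaction as drawn is `C[Si](C)(C)OC[C:4]#[CH:6].C[S:2][OH:3]>>C[Si](C)(C)OC[C:4](=[CH2:6])[S@@:2](C)=[O:3]`. In the alkyne, C6 is the terminal carbon and bears one hydrogen. C4 bears a methylene group, and that methylene group carries the oxygen of a silyl ether, whose silicon atom holds three methyl groups. In the partner, S2 bears a methyl group and O3, and O3 bears H3. On the product side, S2 stands on C4, next to the same methylene group, and C6 is a terminal methylene carbon that holds the former H3. S2 keeps its methyl group and O3, the sulfur-oxygen bond is drawn double, and S2 is a stereocentre. Comparing the two sides, two bonds form, C6-H3 and C4-S2, and one breaks, O3-H3. C6-C4 is drawn triple on the left and double on the right. As drawn, from left to right, this step is a syn addition of a sulfenic acid to an alkyne over five centres, giving the vinyl sulfoxide.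

The atoms to follow are H3, which moves from O3 to C6, and S2, which attaches to C4. Barriers are counted from the complex of the two partners; unless something else is named they are given in electronic energy, in the gas phase, at B3LYP-D3(BJ)/def2-SVP. Bond orders are Wiberg bond orders in the IAO basis. The lengths of C6-H3, C4-S2 and O3-H3 are the ones to look at along the path. Once 25% of the stretch of the path in which the bonds change lies behind, the electronic energy at B3LYP-D3(BJ)/def2-SVP in the gas phase has come to 9.0 kcal/mol above the complex of the two partners; C6-H3 measures 1.76 Å (bond order 0.11), C4-S2 measures 2.59 Å (0.14), O3-H3 measures 1.00 Å (0.74).

Where does the transition state lie? The transition state lies at 51% of the stretch of the path in which the bonds change. How high is it? The calculation gives a 14.3 kcal/mol barrier at B3LYP-D3(BJ)/def2-SVP in the gas phase, in electronic energy, above the complex of the two partners. Beside it stands a 17.8 kcal/mol barrier at ωB97M-V/def2-TZVP//B3LYP-D3(BJ)/def2-SVP in the gas phase, in electronic energy, above the complex of the two partners. How far have the three bonds come at that saddle point? At the transition state the three forming and breaking bonds stand, on average, at 41% of their change in bond order; under 40% counts as early and over 60% as late, so it is central; the per cent of the stretch measures something else, the place on the way. Which of O3-H3 and C6-H3 is further along there? O3-H3 and C6-H3 are about equally far along at the transition state. Do these two bonds change together or one after the other along the path? Along the path O3-H3 and C6-H3 change together. At which point of the stretch does C4-S2 reach half of its change? C4-S2 reaches half of its change at 54% of the stretch of the path in which the bonds change.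

Then C6-H3, C4-S2 and O3-H3 are read once more, on the far side of the saddle point. Once 96% of the stretch of the path in which the bonds change lies behind, the electronic energy at B3LYP-D3(BJ)/def2-SVP in the gas phase has come to 11.1 kcal/mol below the complex of the two partners; C6-H3 measures 1.10 Å (bond order 0.89), C4-S2 measures 2.00 Å (0.76), O3-H3 measures 1.97 Å (0.05). At 96% of that stretch the path is not yet at its end: the energy there lies 8.2 kcal/mol above the minimum at the product end of the path. The step has a -19.3 kcal/mol reaction energy at B3LYP-D3(BJ)/def2-SVP in the gas phase, in electronic energy, between the minima at the two ends of the path.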